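In `C=[CH:3][O:6]C(C)O.[O:2]=[CH2:5]>>C=[CH:3][O:2][CH2:5][O:6]C(C)O`, C5-O6 and C3-O2 have to be made and C3-O6 has to be broken, while C5-O2 drops to a single bond. The bonds that change in this step: two carbon-oxygen bonds form, a carbon-oxygen bond breaks and a carbon-oxygen double bond becomes a single bond; the members of its class, steps that start from two molecules, drawn from a public data set and recomputed here, share this pattern. The sorting looks at the changing bonds and at which of them share an atom, at nothing beyond in the molecules; the members hold up to 10 non-hydrogen atoms.

One reactant, `C=[CH:3][O:6]C(C)O`, is a vinyl ether and also a hemiacetal. Its oxygen O6 links C3, the vinyl carbon that carries one hydrogen and the double bond to the terminal methylene carbon, to a carbon bearing a methyl group, a hydroxyl group and a hydrogen. The other reactant, `[CH2:5]=[O:2]`, is formaldehyde, with O2 doubly bonded to C5 and two hydrogens on C5. The carbon-oxygen unit of formaldehyde ends up between C3 and O6. At the saddle point the reacting atoms C3, O2, C5 and O6 form a ring of four atoms. In the product, `C=[CH:3][O:2][CH2:5][O:6]C(C)O`, a new chain of O2, C5 and O6 joins the vinyl group to the carbon with the methyl and hydroxyl groups: C3 bears O2 in place of O6, and C5 bears O2, O6 and its two hydrogens.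

Electronic energies in the gas phase, barriers from the separated molecules; both levels on geometries from B3LYP-D3(BJ)/def2-SVP. Between M06-2X/def2-TZVP and ωB97M-V/def2-TZVP this step's barrier moves by -1.0 kcal/mol: from 58.8 kcal/mol to 57.8 kcal/mol. Of its class 102 steps are computed alike: for them that move has a median of -2.1 kcal/mol, and eight of ten lie between -3.4 kcal/mol and -1.1 kcal/mol: this step lies over the upper end of that span. The barrier at ωB97M-V/def2-TZVP of a next step computed alike is estimated by its barrier at M06-2X/def2-TZVP with the class's median added, give or take 1.3 kcal/mol: eight of ten or more of the counted steps lay inside. If nothing is added, this step's barrier at M06-2X/def2-TZVP is 1.0 kcal/mol off the one at ωB97M-V/def2-TZVP; with the median added the sum reads 56.7 kcal/mol and misses by 1.1 kcal/mol: within the allowance; for this one step adding the median widens the miss; the allowance is the longer of the span's two sides from the median, so a step beyond the end nearer the median can still lie within the allowance. This step belongs to the 102 steps counted.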